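How high is the barrier for `C[C:8](C)=[N+:6]=[N-:7].COC(OC)[C:3]#[C:2]C>>COC(OC)[C:3]1=[C:2](C)[C:8](C)(C)[N:6]=[N:7]1`, and what does its transition state look like?

The forecaster's first thought on seeing these structures was that the process should be strongly exothermic. It reasoned that sigma bonds would be built at the expense of pi bonds. A transition state on such a path should sit on the reactant side.

Let us fix the names before going on. As drawn, from left to right, this step is a 1,3-dipolar cycloaddition of a diazo compound to an alkyne. Partner A is `C[C:8](C)=[N+:6]=[N-:7]`, which bears N6, N7 and C8, and partner B is `C[C:2]#[C:3]C(OC)OC`, which bears C2 and C3.

Now read the drawing atom by atom. C8 carries two methyl groups and stands at one end of the chain C8, N6, N7, with N7 at the other end. C2 carries a methyl group, C3 carries the dimethoxymethyl group, and a triple bond joins the two. In the product C8-C2 and N7-C3 are new bonds, so a ring of five atoms closes: C8, N6, N7, C3 and C2. C8-N6 drops to a single bond, and C2-C3 ends as a double bond.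

What should the new bonds look like at the transition state? The forecaster reasoned that the methyl groups on C8 would make the dipole a nucleophilic reagent. Its carbon end should be the more reactive terminus, so C8-C2 should be the shorter of the two distances. The methyl groups around C8 and C2 should still hold that pair of atoms apart, and N7-C3 should stay clearly longer. It concluded that both distances would stay far from their final values, and that the transition state would be early. For the barrier, the forecaster judged the alkyne to be weakly activated. The methyl groups at C8 and C2 should add to the climb as well.

Now for what the calculation finds. The path runs in one stage, and the saddle point carries a single imaginary frequency of 410i cm-1.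

Take the carbon-carbon contact at that saddle point, where the optimised structure has C8-C2 at 2.32 Å at the transition state. The forecast of 2.28 Å for C8-C2 turned out 0.04 Å too short, which counts as a hit.

The carbon-nitrogen contact comes out with N7-C3 at 2.27 Å. The forecast of 2.45 Å for N7-C3 turned out 0.18 Å too long.

For scale, the ring in the product has C8-C2 at 1.51 Å at the product end of the path and N7-C3 at 1.43 Å.

How far have the bonds come? The bond orders are of Wiberg's kind, in the IAO basis and the charges are IAO charges, at B3LYP-D3(BJ)/def2-SVP. The new bonds show a bond order of 0.27 for C8-C2 at the transition state and a bond order of 0.25 for N7-C3. C8-C2 stands at 28% of its change in bond order, and N7-C3 stands at 23% of its change in bond order. On average the two forming bonds stand at 25% of their change in bond order. The blind forecast that the transition state would be early holds: this is an early transition state.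

Charge also passes between the two molecules. Partner A has given up 0.12 e of charge at the transition state, and partner B has taken up 0.12 e of charge at the transition state. The frontier orbitals of the pair offer a gap of 6.3 eV from the HOMO of partner A to the LUMO of partner B at B3LYP-D3(BJ)/def2-SVP and a gap of 6.1 eV from the HOMO of partner B to the LUMO of partner A at B3LYP-D3(BJ)/def2-SVP.

That leaves the energies. The level is ωB97M-V/def2-TZVP//B3LYP-D3(BJ)/def2-SVP in the gas phase, the energies are given in electronic energy with zero-point energy and a barrier is counted from the separated molecules, unless something else is named. The whole step comes with a reaction energy of -58.1 kcal/mol between the separate, relaxed molecules of the two sides, in electronic energy with zero-point energy at ωB97M-V/def2-TZVP//B3LYP-D3(BJ)/def2-SVP in the gas phase.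

Each partner pays for its distortion on the way to the saddle point, and the electronic distortion energy of partner B at B3LYP-D3(BJ)/def2-SVP in the gas phase, 9.1 kcal/mol, is smaller than that of partner A, 15.8 kcal/mol. Splitting the climb into its parts, the 15.8 kcal/mol of electronic energy to distort partner A, the 9.1 kcal/mol of electronic energy to distort partner B and the electronic interaction energy of -16.0 kcal/mol between them add up to the barrier of 8.9 kcal/mol in electronic energy above the separated molecules at B3LYP-D3(BJ)/def2-SVP in the gas phase.

Now the height itself: one set of structures, the saddle point and the minima on both sides as optimised at B3LYP-D3(BJ)/def2-SVP, gives a barrier in electronic energy with zero-point energy above the separated molecules in the gas phase of 10.0 kcal/mol at B3LYP-D3(BJ)/def2-SVP, 8.9 kcal/mol at B3LYP-D3(BJ)/6-31G(d), 15.0 kcal/mol at M06-2X/def2-TZVP, 9.9 kcal/mol at PBE0-D3(BJ)/def2-SVP and 12.9 kcal/mol at ωB97M-V/def2-TZVP. The blind forecast of 17.0 kcal/mol for the barrier in electronic energy with zero-point energy above the separated molecules at ωB97M-V/def2-TZVP//B3LYP-D3(BJ)/def2-SVP in the gas phase turned out 4.1 kcal/mol too high.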